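`COC(=O)C[N+:7](=[CH2:4])[O-:5].c1coc([C:3]#[N:2])n1`

Start with the ring of atoms in which the bonds change, five of them, C4, N7, O5, C3 and N2, and read them off the step as drawn: `COC(=O)C[N+:7](=[CH2:4])[O-:5].c1coc([C:3]#[N:2])n1>>COC(=O)C[N:7]1[CH2:4][N:2]=[C:3](c2ncco2)[O:5]1`. The step drawn here, read from left to right, is a 1,3-dipolar cycloaddition of a nitrone to a cyano group.

What do you have on the left? One molecule is the nitrone, `[CH2:4]=[N+:7]([O-:5])CC(=O)OC`. In it C4 is a methylene end, double-bonded to N7; N7 bears a formal positive charge and O5 a formal negative one. Also on N7 sits a methylene carbon joined to a methyl ester group. The other molecule, `[N:2]#[C:3]c1ncco1`, is an oxazole ring with the cyano group on the ring carbon between the ring oxygen and the ring nitrogen. In that group C3 is the carbon, attached to the oxazole ring, and N2 is the nitrogen at the end of the triple bond N2-C3.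

And on the right? You have one molecule, `COC(=O)C[N:7]1[CH2:4][N:2]=[C:3](c2ncco2)[O:5]1`, built around a new ring of five atoms. Which bonds are new? Two bonds form: C4-N2 joins the methylene end of the nitrone to the cyano nitrogen, and O5-C3 joins the nitrone oxygen to the cyano carbon. Which bonds are gone? None goes altogether: C4-N7 drops to a single bond, and N2-C3 is drawn as a double bond on this side. N7 and O5 carry no formal charge in the product.

Throughout this class two molecules become one; both reaction energies are differences between the separate, relaxed molecules of the two sides, product side less reactant side; geometries, harmonic frequencies and energies are all computed at B3LYP-D3(BJ)/def2-SVP in the gas phase; each species counts as an ideal gas at 1 atm, 298.15 K; what is called the entropy term is minus the temperature times the change of entropy: plus where entropy is lost, minus where it is gained. For this step the calculation gives a reaction energy of -32.3 kcal/mol in electronic energy and of -14.8 kcal/mol in free energy: its correction is +17.5 kcal/mol. +14.7 kcal/mol is the entropy term by itself: two freely moving molecules have become one, which trades translation and rotation for vibration; zero-point energy and thermal enthalpy make up the other +2.8 kcal/mol of the correction. Taking every class together, over 30,148 computed steps in which two molecules become one, none larger than 28 non-hydrogen atoms, the correction has a median of +18.1 kcal/mol, and four in five lie between +16.0 kcal/mol and +19.8 kcal/mol; for a similar step of a class not counted here the rule by the count of molecules says: add 18.1 kcal/mol to its electronic reaction energy; margin 2.1 kcal/mol. That count is mostly of cycloadditions, though, and a whole class of any kind can lie outside its margin, often at about 15 kcal/mol. Narrowed to this class (69 counted steps) the median correction is +16.5 kcal/mol and four in five fall between +15.8 kcal/mol and +17.2 kcal/mol; the step told here stands over that range. The class's rule gives a further step's reaction energy in free energy as its electronic reaction energy plus 16.5 kcal/mol, and its margin is 0.7 kcal/mol (that range's widest reach from the median: at least four in five of the counted corrections are inside that margin); it is the correction's spread that the margin measures: how accurate the reaction energy is at this level is another matter. For this step the count of molecules alone leads to -14.2 kcal/mol, the calculation to -14.8 kcal/mol: a gap of 0.6 kcal/mol, inside the count's margin of 2.1 kcal/mol. The class's rule, worked likewise: -32.3 kcal/mol plus 16.5 kcal/mol gives -15.8 kcal/mol, and that lies 1.0 kcal/mol from the computed -14.8 kcal/mol, outside the class's margin of 0.7 kcal/mol; here the rule by the count of molecules comes nearer.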